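`Br[C:4]#[N+:3][O-:7].C[C@H](Br)[CH:5]=[O:8]`

A bromine atom sits on C4 of `Br[C:4]#[N+:3][O-:7]`, the carbon triply bonded to N3; N3 bears a formal plus charge and O7 a formal minus charge. In `C[C@H](Br)[CH:5]=[O:8]`, C5 is an aldehyde carbon, double-bonded to O8, and next to it stands a carbon bearing bromine, a methyl group and a hydrogen. The product as drawn is `C[C@H](Br)[C@@H:5]1[O:7][N:3]=[C:4](Br)[O:8]1`.

The step drawn here, read from left to right, is a 1,3-dipolar cycloaddition of a nitrile oxide to a carbonyl group.

Which bonds are new on the product side? C4-O8 forms and O7-C5 forms, and these two bonds close a five-membered ring of C5, O7, N3, C4 and O8.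

Which bonds are gone? None is lost outright. O8-C5 drops to a single bond, and C4-N3, triple in the nitrile oxide, is a double bond in the ring.

What has become of C5 and the charges? C5 is a stereocentre in the drawing, bonded to both ring oxygens, and the product carries no formal charges.

One set of geometries, optimised at B3LYP-D3(BJ)/def2-SVP, serves both levels; the comparison is of electronic energies in the gas phase; by reaction energy is meant the difference between the separate, relaxed molecules of the two sides.

From B3LYP/def2-SVP to B3LYP-D3(BJ)/def2-SVP this step's reaction energy goes from -31.5 kcal/mol to -36.5 kcal/mol, a shift of -5.0 kcal/mol.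

Among the 73 steps counted for this class, the median shift is -5.1 kcal/mol, with eight of ten between -5.7 kcal/mol and -4.2 kcal/mol; among those counted, this step lies inside that span.

With a further step of this class in hand, the estimate of the reaction energy at B3LYP-D3(BJ)/def2-SVP is the value at B3LYP/def2-SVP less 5.1 kcal/mol, with a margin of 0.9 kcal/mol, as far as that span reaches from the median; the margin tells how well the one level can stand in for the other in this class, not how accurate either is.

This step by the rule: -31.5 kcal/mol less 5.1 kcal/mol comes to -36.6 kcal/mol; the value computed at B3LYP-D3(BJ)/def2-SVP is -36.5 kcal/mol, 0.1 kcal/mol away, inside the margin. With the geometries unchanged, a better level, ωB97M-V/def2-TZVP, gives this step a reaction energy of -45.6 kcal/mol.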